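How high is the barrier of this step, and from where do we count it?

Start with the drawing: `COC(=O)[C:7](C(=O)OC)([CH3:4])[O:6][CH:9]=[O:1]>>COC(=O)[C:7](C(=O)OC)=[CH2:4].[O:6]=[CH:9][OH:1]`. C7 carries two ester groups, the methyl carbon C4 with its hydrogen H4, and the oxygen O6 of a formate group, in which C9 is double-bonded to O1. H4 moves over to O1: the H4-C4 bond breaks, the H4-O1 bond forms, and the C7-O6 bond breaks. C4-C7 rises to a double bond, O6-C9 rises to a double bond, and C9-O1 drops to a single bond. Formic acid leaves, and a methylene end stays on C7. At the transition state the reacting atoms form a ring of six atoms.

The step drawn here, read from left to right, is an ester pyrolysis (syn elimination of an acid from a carboxylic or carbonic ester).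

The forecaster reasoned that the tertiary centre C7 would let the carbon-oxygen bond loosen readily. It reasoned that the two ester groups would destabilize the positive character developing at C7 and push the barrier back up. The forecaster thought the plain methyl group would offer no help. The forecaster mistakenly judged the formate a relatively poor acid in this role, though formic acid is stronger than the acetic acid lost in a typical ester pyrolysis. The forecaster concluded that the barrier would sit a little below that of a simple ester. The forecaster expected an uphill reaction energy because a strong carbon-oxygen bond and a carbon-hydrogen bond would be traded for a pi bond and an oxygen-hydrogen bond. It expected the conjugation of the alkene with two ester groups to compensate in part.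

Now the convention for the numbers: the level is ωB97M-V/def2-TZVP//B3LYP-D3(BJ)/def2-SVP in the gas phase, the energies are given in electronic energy and a barrier is counted from the reactant at its lowest located minimum, unless something else is named. On that count the calculation finds a 54.6 kcal/mol barrier in electronic energy above the reactant at its lowest located minimum at ωB97M-V/def2-TZVP//B3LYP-D3(BJ)/def2-SVP in the gas phase. The blind forecast of 44.0 kcal/mol for the barrier in electronic energy above the reactant at its lowest located minimum at ωB97M-V/def2-TZVP//B3LYP-D3(BJ)/def2-SVP in the gas phase was 10.6 kcal/mol too low.

The path also has a starting point of its own, the minimum at its reactant end, and counting from there yields a 52.8 kcal/mol barrier in electronic energy above the minimum at the reactant end of the path at ωB97M-V/def2-TZVP//B3LYP-D3(BJ)/def2-SVP in the gas phase.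

Next, keep the structures and vary the level: level after level on the same structures (the saddle point and the minima on both sides, from B3LYP-D3(BJ)/def2-SVP), the barrier in electronic energy above the reactant at its lowest located minimum in the gas phase reads 48.4 kcal/mol at B3LYP-D3(BJ)/def2-SVP, 47.7 kcal/mol at B3LYP-D3(BJ)/def2-TZVP, 54.0 kcal/mol at ωB97X-D/def2-SVP and 54.6 kcal/mol at ωB97M-V/def2-TZVP. Set against the geometry's own level, going from B3LYP-D3(BJ)/def2-SVP to B3LYP-D3(BJ)/def2-TZVP//B3LYP-D3(BJ)/def2-SVP, in electronic energy in the gas phase, moves the barrier, counted from the reactant at its lowest located minimum, by 0.7 kcal/mol: the two values count as about the same. In the second comparison, going from B3LYP-D3(BJ)/def2-SVP to ωB97X-D/def2-SVP//B3LYP-D3(BJ)/def2-SVP, in electronic energy in the gas phase, raises the barrier, counted from the reactant at its lowest located minimum, by 5.6 kcal/mol.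

Continuum media come last. For acetonitrile, the barrier, counted from the reactant at its lowest located minimum, moves by 0.3 kcal/mol on the way from the gas phase into a conductor-like polarizable continuum model of acetonitrile, at B3LYP-D3(BJ)/def2-SVP, in electronic energy: the two values count as about the same. The barrier, counted from the reactant at its lowest located minimum, moves by 0.7 kcal/mol on the way from the gas phase into the SMD (solvation model based on density) continuum model of acetonitrile, at B3LYP-D3(BJ)/def2-SVP, in electronic energy: the two values count as about the same. For toluene, the barrier, counted from the reactant at its lowest located minimum, moves by 0.1 kcal/mol on the way from the gas phase into a conductor-like polarizable continuum model of toluene, at B3LYP-D3(BJ)/def2-SVP, in electronic energy: the two values count as about the same. The barrier, counted from the reactant at its lowest located minimum, moves by 0.4 kcal/mol on the way from the gas phase into the SMD (solvation model based on density) continuum model of toluene, at B3LYP-D3(BJ)/def2-SVP, in electronic energy: the two values count as about the same.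

That leaves where the step leads. The path closes with a reaction energy that comes to 3.1 kcal/mol in electronic energy between the minima at the two ends of the path at ωB97M-V/def2-TZVP//B3LYP-D3(BJ)/def2-SVP in the gas phase. The geometry's own level gives a reaction energy that comes to 1.4 kcal/mol in electronic energy between the minima at the two ends of the path at B3LYP-D3(BJ)/def2-SVP in the gas phase. The separated products show a reaction energy that comes to 15.5 kcal/mol in electronic energy between the separate, relaxed molecules of the two sides at ωB97M-V/def2-TZVP//B3LYP-D3(BJ)/def2-SVP in the gas phase. The blind forecast of 9.0 kcal/mol for the reaction energy in electronic energy between the separate, relaxed molecules of the two sides at ωB97M-V/def2-TZVP//B3LYP-D3(BJ)/def2-SVP in the gas phase was 6.5 kcal/mol too low.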